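The task is to follow the reaction `C/[N+:6]([O-:2])=[CH:8]/C1CC1.C/[CH:9]=[CH:3]\CC#N>>C[N:6]1[O:2][C@H:3](CC#N)[C@H:9](C)[C@@H:8]1C1CC1` along its path, from the two reactants to the ring, and to state how high its barrier stands.

The ring in which the bonds change has five atoms: O2, N6, C8, C9 and C3. In `C/[N+:6]([O-:2])=[CH:8]/C1CC1`, N6 carries a methyl group and the positive formal charge, O2 carries the negative formal charge, and C8, double-bonded to N6, bears the cyclopropyl group. In `C/[CH:9]=[CH:3]\CC#N`, C9 and C3 share the double bond; C9 bears a methyl group and C3 a cyanomethyl group, and the two groups are drawn cis. As drawn, from left to right, this step is a 1,3-dipolar cycloaddition of a nitrone to an alkene. Two bonds form, C8-C9 and O2-C3. So O2 attaches to C3, the carbon with the cyanomethyl group, and C8 attaches to C9, the carbon with the methyl group. C8-N6 drops to a single bond, and C9-C3 drops to a single bond. In `C[N:6]1[O:2][C@H:3](CC#N)[C@H:9](C)[C@@H:8]1C1CC1` the ring runs from N6 through O2, C3, C9 and C8 back to N6. N6 keeps its methyl group, and the drawn product carries no formal charges. C3, C9 and C8 are its three stereocentres. As drawn, the cyano group and the cyclopropyl group stay as they are. The transition state here is the exo one, with the methyl group on C9 as the reference group.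

What remains open is where the transition state lies on the path, what the distances are there, how high the barrier stands and how far the bond changes have come. The numbers need their convention. The level is B3LYP-D3(BJ)/def2-SVP in the gas phase, the energies are given in electronic energy and a barrier is counted from the complex of the two partners, unless something else is named. The bond orders are of Wiberg's kind, in the IAO basis and the charges are IAO charges. Along the path the bonds change in one stage.

Take the pairs C8 with C9 and O2 with C3: at 26% of the stretch of the path in which the bonds change, the electronic energy at B3LYP-D3(BJ)/def2-SVP in the gas phase is 12.9 kcal/mol above the complex of the two partners, with C8-C9 at 2.54 Å (bond order 0.12), O2-C3 at 2.34 Å (0.13). Where does the transition state lie? The transition state lies at 52% of the stretch of the path in which the bonds change. What do the pairs C8 with C9 and O2 with C3 look like at that point? At 52% of the stretch of the path in which the bonds change, the electronic energy at B3LYP-D3(BJ)/def2-SVP in the gas phase is 18.5 kcal/mol above the complex of the two partners, with C8-C9 at 2.20 Å (bond order 0.39), O2-C3 at 2.09 Å (0.35). How high is the barrier? The calculation gives a barrier of 18.5 kcal/mol at B3LYP-D3(BJ)/def2-SVP in the gas phase, in electronic energy, above the complex of the two partners, set beside a barrier of 21.2 kcal/mol at ωB97M-V/def2-TZVP//B3LYP-D3(BJ)/def2-SVP in the gas phase, in electronic energy, above the complex of the two partners. How far have the bond changes come at the transition state? Judged by how far the bond changes have come at the transition state, 39% on average (under 40% early, over 60% late), the transition state is early; the per cent of the stretch says where it lies on the way, which is another measure.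

Then the same two pairs are the ones to look at again: at 73% of the stretch of the path in which the bonds change, the electronic energy at B3LYP-D3(BJ)/def2-SVP in the gas phase is 11.1 kcal/mol above the complex of the two partners, with C8-C9 at 1.92 Å (bond order 0.72), O2-C3 at 1.87 Å (0.63). At 73% of that stretch the path is not yet at its end: the energy there lies 29.7 kcal/mol above the minimum at the product end of the path. The step has a reaction energy of -18.6 kcal/mol at B3LYP-D3(BJ)/def2-SVP in the gas phase, in electronic energy, between the minima at the two ends of the path.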